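Exam question: how does the step drawn below run from its reactant end to its product end, and how high is its barrier?

Start at the reactant end of the path, where the two partners still hold the bonds drawn on the left of the reaction `C[CH:8]=[N+:9]=[N-:1].CC[N:5]=[C:7]=[S:3]>>CC/[N:5]=[C:7]1\[N:1]=[N:9][C@@H:8](C)[S:3]1`. As drawn, from left to right, this step is a 1,3-dipolar cycloaddition of a diazo compound to an isothiocyanate. This way round at the carbon-sulfur double bond is one of several ways in which these two partners could add: at either double bond of the isothiocyanate group, and either way round at each; calculation alone does not settle which way such partners take in an experiment.

Read the structures. In `C[CH:8]=[N+:9]=[N-:1]`, C8 carries a methyl group and one hydrogen and is double-bonded to N9, which has a positive formal charge; N9 is double-bonded to the terminal atom N1, which has a negative formal charge. In `CC[N:5]=[C:7]=[S:3]`, C7 stands between N5 and S3 with a double bond to each, and N5 carries the ethyl group.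

Two bonds form: C8-S3 joins the carbon end of the first partner to the sulfur, and N1-C7 joins its terminal nitrogen to the central carbon of the second. C8-N9 drops to a single bond, and S3-C7 drops to a single bond. The product, `CC/[N:5]=[C:7]1\[N:1]=[N:9][C@@H:8](C)[S:3]1`, holds a five-membered ring of two carbons, two nitrogens and one sulfur. N5 stands outside that ring, on a double bond to C7.

Charges are IAO charges and bond orders are Wiberg bond orders in the IAO basis. Energies are given in electronic energy at B3LYP-D3(BJ)/def2-SVP in the gas phase and a barrier is counted from the complex of the two partners, unless something else is named.

The distances to follow along the path are those of the two new bonds, C8-S3 and N1-C7. In the calculation, at 3% of the stretch of the path in which the bonds change, the electronic energy at B3LYP-D3(BJ)/def2-SVP in the gas phase is 11.7 kcal/mol above the complex of the two partners, with C8-S3 at 2.76 Å (bond order 0.05), N1-C7 at 2.55 Å (0.07).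

Where does the transition state lie? The transition state comes at 44% of the stretch of the path in which the bonds change.

How high is the barrier to it? The calculation gives a 23.9 kcal/mol barrier at B3LYP-D3(BJ)/def2-SVP in the gas phase, in electronic energy, above the complex of the two partners. Beside it stands a 24.4 kcal/mol barrier at ωB97M-V/def2-TZVP//B3LYP-D3(BJ)/def2-SVP in the gas phase, in electronic energy, above the complex of the two partners.

How far have the bond changes come at the transition state? Judged by how far the bond changes have come at the transition state, 38% on average (under 40% early, over 60% late), the transition state is early; the per cent of the stretch says where it lies on the way, which is another measure. The path runs in one stage.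

Now back to the two new bonds, C8-S3 and N1-C7, on the product side of the path. In the computed path, at 99% of the stretch of the path in which the bonds change, the electronic energy at B3LYP-D3(BJ)/def2-SVP in the gas phase is 4.0 kcal/mol below the complex of the two partners, with C8-S3 at 1.95 Å (bond order 0.92), N1-C7 at 1.53 Å (0.94). At 99% of that stretch the path is not yet at its end: the energy there lies 4.0 kcal/mol above the minimum at the product end of the path. The step as drawn has a reaction energy of -8.0 kcal/mol at B3LYP-D3(BJ)/def2-SVP in the gas phase, in electronic energy, between the minima at the two ends of the path. With the geometries unchanged, a better level, ωB97M-V/def2-TZVP, gives this step a reaction energy of -17.2 kcal/mol.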